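In `COC(=O)[C:1]#[N+:6][N-:9]C.N#C[C:3]#[CH:4]>>COC(=O)[c:1]1[n:6][n:9](C)[c:3](C#N)[cH:4]1`, the bonds to be made are C1-C4 and N9-C3. The step drawn here, read from left to right, is a 1,3-dipolar cycloaddition of a nitrile imine to an alkyne. In the nitrile imine `C[N-:9][N+:6]#[C:1]C(=O)OC`, C1 is triply bonded to N6, which carries a formal positive charge, and N6 is singly bonded to N9, which carries a formal negative charge. C1 bears a methyl ester group through its carbonyl carbon, and N9 bears a methyl group. The alkyne `[CH:4]#[C:3]C#N` has its triple bond between C3 and C4; C3 bears a cyano group and C4 bears a hydrogen. The product `COC(=O)[c:1]1[cH:4][c:3](C#N)[n:9](C)[n:6]1` is a pyrazole without formal charges, and its five ring atoms run C1, N6, N9, C3, C4. The new bond N9-C3 joins the methyl-bearing nitrogen to the cyano-bearing carbon. The new bond C1-C4 joins the ester-bearing carbon to the carbon that holds the hydrogen, and the ester and cyano groups stand on the two ring carbons flanking C4. The two levels differ in how the energy is computed, not in the structures: the geometries are those of B3LYP-D3(BJ)/def2-SVP; a reaction energy is the difference between the separate, relaxed molecules of the two sides; the energies are electronic, in the gas phase. At B3LYP/def2-SVP this step's reaction energy is -107.7 kcal/mol; at B3LYP-D3(BJ)/def2-SVP it is -113.9 kcal/mol: a shift of -6.2 kcal/mol. For this class (384 counted steps), the shift has a median of -7.7 kcal/mol, eight of ten from -9.7 kcal/mol to -5.3 kcal/mol; this step is among those counted and lies inside that span. For a further step of this class, the estimate of the reaction energy at B3LYP-D3(BJ)/def2-SVP is the value at B3LYP/def2-SVP less 7.7 kcal/mol, give or take 2.4 kcal/mol, that span's farthest reach from its median; what the margin covers is the shift's spread among the counted steps, not the error of either level. For this step the rule yields -107.7 kcal/mol less 7.7 kcal/mol, that is -115.4 kcal/mol; the value computed at B3LYP-D3(BJ)/def2-SVP is -113.9 kcal/mol; the two values lie 1.5 kcal/mol apart, inside the margin.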